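Start with what is drawn. One molecule, `C[C:8](=[CH2:6])[C:5](F)=[CH2:9]`, has two methylene ends: C6 sits on C8, which carries a methyl group, and C9 sits on C5, which carries the fluorine. The other, `Fc1ccc(C[CH:3]=[O:4])cc1`, offers a carbonyl group, C3 and O4, and C3 carries a methylene group with a fluorophenyl ring on it.

Which end meets which atom? There are two answers. Path 2 runs `C[C:8](=[CH2:6])[C:5](F)=[CH2:9].Fc1ccc(C[CH:3]=[O:4])cc1>>C[C:8]1=[C:5](F)[CH2:9][O:4][C@@H:3](Cc2ccc(F)cc2)[CH2:6]1`. C6-C3 and C9-O4 form on this path and on path 1. Path 3 runs `C[C:8](=[CH2:6])[C:5](F)=[CH2:9].Fc1ccc(C[CH:3]=[O:4])cc1>>C[C:8]1=[C:5](F)[CH2:9][C@@H:3](Cc2ccc(F)cc2)[O:4][CH2:6]1`. C9-C3 and C6-O4 form on this path and on path 4. On all four, C3-O4, C5-C9 and C6-C8 drop to single bonds and C5-C8 rises to a double bond. The reacting atoms form a ring of six atoms at each transition state. Each pair holds two paths: paths 2 and 4 are exo, paths 1 and 3 are endo. The products computed within a pair are mirror images, but each path gives both enantiomers.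

What should tell the four apart? The forecaster reasoned that bonding C9 to C3 would put positive charge on C5, and that the fluorine there would stabilise it better than the methyl group on C8 could in the alternative. It judged that C9 would be easier to reach than C6. Within each pair the forecaster expected that the endo path would have the lower barrier. It thought that the fluorophenyl ring would make contact with the other molecule on those paths. The forecaster expected that the barriers would run in the order path 3, path 4, path 1, path 2.

The setting, unless another is named: electronic energy, ωB97M-V/def2-TZVP//B3LYP-D3(BJ)/def2-SVP, the gas phase, with a barrier measured from the separated molecules. The blind forecast that the barriers would rise in the order path 3, path 4, path 1 and path 2 holds as far as the calculation tells them apart: in rising order of the barrier in electronic energy above the separated molecules at ωB97M-V/def2-TZVP//B3LYP-D3(BJ)/def2-SVP in the gas phase: path 3, 22.8 kcal/mol; path 4, 23.9 kcal/mol; path 2, 26.5 kcal/mol, and path 1, 27.2 kcal/mol, about the same.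

How much separates paths 3 and 4? The barrier in electronic energy above the separated molecules at ωB97M-V/def2-TZVP//B3LYP-D3(BJ)/def2-SVP in the gas phase of path 3 lies 1.1 kcal/mol below that of path 4. Path 3 is favoured over path 4, of the paths computed. Does that gap hang on the method used for the energy? A second count gives a barrier on path 3 of 15.3 kcal/mol in electronic energy above the separated molecules at B3LYP-D3(BJ)/def2-SVP in the gas phase. For path 4 it gives a barrier on path 4 of 17.3 kcal/mol in electronic energy above the separated molecules at B3LYP-D3(BJ)/def2-SVP in the gas phase.

What do the transition states themselves look like? The bond orders are of Wiberg's kind, in the IAO basis and the charges are IAO charges, at B3LYP-D3(BJ)/def2-SVP. Where on the path do they stand? In the calculation, the transition state is central in all four paths. How far have the new bonds come? For the pair with C9 bonded to C3, the two forming bonds have made 42% of their change in bond order on average at the transition state of path 3, and the two forming bonds have made 42% of their change in bond order on average at the transition state of path 4. For the other pair, the two forming bonds have made 42% of their change in bond order on average at the transition state of path 2, and the two forming bonds have made 42% of their change in bond order on average at the transition state of path 1.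

That average could hide a difference between the two bonds, so which of them is in front on each path? At the transition state of path 3, C6-O4 is less advanced than C9-C3, and C9-C3 is further along than C6-O4 at the transition state of path 4. C6-C3 is further along than C9-O4 at the transition state of path 2, and C6-C3 is further along than C9-O4 at the transition state of path 1. A single figure can be put on each case: the calculation finds a synchronicity of 0.74 at the transition state of path 3, beside a synchronicity of 0.79 at the transition state of path 4. The other pair comes to a synchronicity of 0.79 at the transition state of path 2, beside a synchronicity of 0.77 at the transition state of path 1.

And the charges on the reacting atoms, one path from each pair? The methylene ends carry -0.33 e on C9 at the transition state of path 3 and -0.14 e on C6. The carbonyl atoms carry 0.17 e on C3 and -0.48 e on O4. With the bonds exchanged, the methylene ends carry -0.29 e on C6 at the transition state of path 2 and -0.17 e on C9. The carbonyl atoms there carry 0.16 e on C3 and -0.46 e on O4.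

That leaves the products. In rising order of the reaction energy in electronic energy between the separate, relaxed molecules of the two sides at ωB97M-V/def2-TZVP//B3LYP-D3(BJ)/def2-SVP in the gas phase: path 3, -29.2 kcal/mol, and path 4, -28.9 kcal/mol, about the same; path 1, -27.8 kcal/mol, and path 2, -27.6 kcal/mol, about the same. The small gap between the enantiomeric products of each pair can only come from the conformers computed. Does the reaction energy go along with the barrier here?

Among the four paths, in every pair that differs in both, the lower barrier in electronic energy above the separated molecules at ωB97M-V/def2-TZVP//B3LYP-D3(BJ)/def2-SVP in the gas phase goes with the lower reaction energy between the separate, relaxed molecules of the two sides; in one further pair the barrier differs though the reaction energy does not.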